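`c1ccc([CH:5]=[N+:7]=[N-:4])cc1.CC(=O)[C:2]#[CH:3]`

Let us draw the ring on the board before anything else. The reacting atoms are C5, N7, N4, C3 and C2, and at the transition state they form a ring of five atoms. Three of them come from `c1ccc([CH:5]=[N+:7]=[N-:4])cc1`: C5 carries the phenyl group and a hydrogen, N7 sits in the middle with the formal positive charge, and N4 is the terminal nitrogen with the formal negative charge. The other two come from `CC(=O)[C:2]#[CH:3]`: C2 bears the acetyl group, and C3 is the terminal carbon with its hydrogen.

Now the product, `CC(=O)[C:2]1=[CH:3][N:4]=[N:7][C@@H:5]1c1ccccc1`. We read off the bookkeeping from the drawings. C5-C2 forms, and N4-C3 forms. The bond C2-C3 drops to a double bond, and C5-N7 drops to a single bond. So the phenyl-bearing carbon ends up next to the acetyl-bearing carbon, and the terminal nitrogen ends up on the terminal carbon of the alkyne.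

What do we want to know? How high is the climb? Where on the path does the top lie? And do the two new bonds close as a pair, or does one of them run in front of the other?

We need conventions before we put any value on the board. For the energies, the level is B3LYP-D3(BJ)/def2-SVP in the gas phase and the energies are given in electronic energy, unless something else is named; a barrier is counted from the complex of the two partners. For the bonds, bond orders are Wiberg bond orders in the IAO basis.

We begin with the height of the top. The saddle point stands as a 14.9 kcal/mol barrier in electronic energy above the complex of the two partners at B3LYP-D3(BJ)/def2-SVP in the gas phase. On the same geometry, the second method gives a 17.0 kcal/mol barrier in electronic energy above the complex of the two partners at ωB97M-V/def2-TZVP//B3LYP-D3(BJ)/def2-SVP in the gas phase.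

Next, where is that top? In terms of the bond changes, the transition state lies at 35% of the stretch of the path in which the bonds change.

Now we walk along the path and keep our eyes on the two gaps that have to close, the carbon-carbon one and the nitrogen-carbon one. We stop beyond the top and look at both distances and both bond orders side by side: 52% into the stretch of the path in which the bonds change, the electronic energy at B3LYP-D3(BJ)/def2-SVP in the gas phase stands at 10.7 kcal/mol above the complex of the two partners; C5-C2 is 2.08 Å long (bond order 0.48), N4-C3 is 2.00 Å long (0.55).

From here the thing to watch is the same pair of contacts, all the way to the product end, where the drawn structure shows two ordinary single bonds in a five-membered ring. We stop once again close to the end of the stretch: 97% into that stretch the energy stands at -32.9 kcal/mol; C5-C2 is 1.57 Å long (bond order 0.93), N4-C3 is 1.53 Å long (1.02).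

That leaves the question of sequence, which we put to the whole path and to both new bonds: along the path N4-C3 and C5-C2 change together.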